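The reactant end of the path holds `[H]/N=N/N(C)O`, a chain of three nitrogen atoms. The step as drawn is `[H]/[N:9]=[N:8]/[N:2](O)[CH3:6]>>O/[N:2]=[N:8]/[NH:9][CH3:6]`. Along the chain, N2 at one end carries the methyl carbon C6 and a hydroxyl group, N8 stands in the middle with no other substituent, and N9 at the other end carries a hydrogen. N2-N8 is drawn as a single bond and N8-N9 as a double bond. On the right-hand side, in `[CH3:6][NH:9]/[N:8]=[N:2]/O`, C6 stands on N9, which keeps its hydrogen, and the hydroxyl group stays on N2. So the methyl group passes from one end of the chain to the other. Four bonds change. C6-N2 breaks and C6-N9 forms; N2-N8 rises to a double bond and N8-N9 drops to a single bond. At the transition state the reacting atoms C6, N2, N8 and N9 form a ring of four atoms.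

Several things stay open. How high is the climb for the passage of the methyl group from N2 to N9? Where on the path does the transition state lie? Does the path run through one stage or several? And do C6-N2 and C6-N9 change together or one after the other?

Answering these calls for energies and bond measures. Unless something else is named, an energy here is an electronic energy at B3LYP-D3(BJ)/def2-SVP in the gas phase, and a barrier is counted from the minimum at the reactant end of the path. By bond order is meant the Wiberg bond order in the IAO basis, by charge the IAO charge. The atom to watch is C6, with its distances to N2 and to N9, each paired with a bond order. In the calculation, at 1% of the stretch of the path in which the bonds change the electronic energy at B3LYP-D3(BJ)/def2-SVP in the gas phase is 16.6 kcal/mol above the minimum at the reactant end of the path, with C6-N9 at 2.45 Å (bond order 0.04), C6-N2 at 1.64 Å (0.89).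

From this point the path leads to the transition state, and the question of height comes in. The computed climb to that summit amounts to a barrier of 59.4 kcal/mol in electronic energy above the minimum at the reactant end of the path at B3LYP-D3(BJ)/def2-SVP in the gas phase. Beside it stands a barrier of 64.4 kcal/mol in electronic energy above the minimum at the reactant end of the path at ωB97M-V/def2-TZVP//B3LYP-D3(BJ)/def2-SVP in the gas phase.

Where the summit lies is the next matter. The transition state comes at 54% of the stretch of the path in which the bonds change, and judged by how far the bond changes have come, the transition state is central. On the number of stages, the path has a single stage.

The remaining question concerns the two bonds at C6, the one being lost and the one being made. Taking the bond that breaks and then the bond that forms, C6-N2 is half changed at 45% of the stretch of the path in which the bonds change, and C6-N9 is half changed at 59% of that stretch. As for the transition state, C6-N2 is further along than C6-N9 at the transition state.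

Past the summit, the two distances at C6 are again the things to look at. Next on the path, at 77% of the stretch of the path in which the bonds change the electronic energy at B3LYP-D3(BJ)/def2-SVP in the gas phase is 46.3 kcal/mol above the minimum at the reactant end of the path, with C6-N9 at 1.95 Å (bond order 0.76), C6-N2 at 2.28 Å (0.14). The point at 77% of that stretch is not the path's end: its energy stands 58.4 kcal/mol above the minimum at the product end of the path. The calculation gives a -12.1 kcal/mol reaction energy in electronic energy between the minima at the two ends of the path at B3LYP-D3(BJ)/def2-SVP in the gas phase.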